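`C=C/[C:4](c1cccnc1)=[CH:9]\[CH:5]=[CH:1]/[CH3:7]`

C4 bears a vinyl group and a pyridyl ring and is doubly bonded to C9. C9 is joined to C5, C5 is doubly bonded to C1, and C1 carries the methyl carbon C7, which holds H7. The reaction as drawn is `C=C/[C:4](c1cccnc1)=[CH:9]\[CH:5]=[CH:1]/[CH3:7]>>C=C[C@H:4](c1cccnc1)/[CH:9]=[CH:5]\[CH:1]=[CH2:7]`.

The step drawn here, read from left to right, is a [1,5]-sigmatropic hydrogen shift.

The bond H7-C7 breaks and the new bond H7-C4 forms. C7-C1 rises to a double bond, and C5-C9 rises to a double bond. C1-C5 drops to a single bond, and C9-C4 drops to a single bond.

From the structures, the vinyl group and the pyridyl ring on C4 would be expected to delocalize the electron density that builds at the terminus receiving the hydrogen. That should bring the barrier below that of an unsubstituted pentadiene. The forecaster reasoned that the load of aryl, vinyl and incoming hydrogen on C4 should offset part of that gain. For the overall step, the forecaster argued that the product cuts C4 out of conjugation. Loss of the conjugated triene and of alkene substitution should make the product less stable, so the step was expected to be uphill.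

Unless something else is named, an energy here is an electronic energy at ωB97M-V/def2-TZVP on geometries from B3LYP-D3(BJ)/def2-SVP in the gas phase and a barrier is counted from the reactant at its lowest located minimum. For this hydrogen shift the calculation finds a 42.5 kcal/mol barrier at ωB97M-V/def2-TZVP//B3LYP-D3(BJ)/def2-SVP in the gas phase, in electronic energy, above the reactant at its lowest located minimum. The blind forecast of 34.0 kcal/mol for the barrier in electronic energy above the reactant at its lowest located minimum at ωB97M-V/def2-TZVP//B3LYP-D3(BJ)/def2-SVP in the gas phase turned out 8.5 kcal/mol too low.

The vibrations enter next, beginning with a 39.4 kcal/mol barrier at ωB97M-V/def2-TZVP//B3LYP-D3(BJ)/def2-SVP in the gas phase, in electronic energy with zero-point energy, above the reactant at its lowest located minimum. Enthalpy brings a 38.6 kcal/mol barrier at ωB97M-V/def2-TZVP//B3LYP-D3(BJ)/def2-SVP in the gas phase, in enthalpy, above the reactant at its lowest located minimum. The harmonic treatment then yields a 40.7 kcal/mol barrier at ωB97M-V/def2-TZVP//B3LYP-D3(BJ)/def2-SVP in the gas phase, in free energy (harmonic, 1 M), above the reactant at its lowest located minimum.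

In the treatment of low modes after Grimme, the entropy of each vibration lies between that of a harmonic oscillator and that of a free rotor, and the softer the vibration, the closer it lies to the rotor, while zero-point energy and enthalpy stay harmonic. This treatment gives a 40.4 kcal/mol barrier at ωB97M-V/def2-TZVP//B3LYP-D3(BJ)/def2-SVP in the gas phase, in free energy (low modes after Grimme, 1 M), above the reactant at its lowest located minimum.

The same geometries also serve other levels: with the saddle point and the minima on both sides kept as optimised at B3LYP-D3(BJ)/def2-SVP, the barrier in electronic energy above the reactant at its lowest located minimum in the gas phase comes to 40.9 kcal/mol at B3LYP-D3(BJ)/def2-SVP, 45.3 kcal/mol at B3LYP/6-31G(d), 43.1 kcal/mol at M06-2X/def2-TZVP, 42.3 kcal/mol at ωB97X-D/6-311+G(d,p) and 42.5 kcal/mol at ωB97M-V/def2-TZVP.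

Continuum solvent comes last. At B3LYP-D3(BJ)/def2-SVP, in electronic energy, the SMD (solvation model based on density) continuum model of acetonitrile in place of the gas phase moves the barrier, counted from the reactant at its lowest located minimum, by 0.8 kcal/mol: the two values count as about the same. At B3LYP-D3(BJ)/def2-SVP, in electronic energy, the SMD (solvation model based on density) continuum model of toluene in place of the gas phase moves the barrier, counted from the reactant at its lowest located minimum, by 0.5 kcal/mol: the two values count as about the same.

The step leads to `C=C/C=C\[C@H](C=C)c1cccnc1`. The path has a 4.9 kcal/mol reaction energy at ωB97M-V/def2-TZVP//B3LYP-D3(BJ)/def2-SVP in the gas phase, in electronic energy, between the minima at the two ends of the path. The blind forecast of 4.0 kcal/mol for the reaction energy in electronic energy between the reactant and the product, each at its lowest located minimum at ωB97M-V/def2-TZVP//B3LYP-D3(BJ)/def2-SVP in the gas phase turned out 3.1 kcal/mol too low.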